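Let us put the step on the board: `C1N(C([C@@H](NC[C@H]2CCC[C@@H]2[N:6](C)CCC[CH2:7][Br:1])C(C)(C)C)=O)Cc2cc(c(OC)cc2C1)OC>>CC(C)(C)[C@@H](C(=O)N1Cc2cc(c(cc2CC1)OC)OC)NC[C@@H]1[C@@H]([N+:6]2([CH2:7]CCC2)C)CCC1.[Br-:1]`. We begin with what sits around the reacting atoms. N6 carries a methyl group, a carbon of the cyclopentane ring and the four-carbon chain. C7 is the methylene end of that chain, and Br1 sits on it.

As drawn, the step is a cyclisation in which an amine drives out bromide from its own chain. N6-C7 forms and C7-Br1 breaks. The product has a new five-membered ring. Its formal positive charge stands on N6, beside a bromide anion.

What should we look for at the top of the barrier? From these structures the forecaster reasoned that a separation of charge should be costly. It expected a late transition state, with the carbon-bromine bond substantially stretched and the new nitrogen-carbon bond largely formed. The forecaster thought that a good leaving group on a primary carbon should help. It judged that closing the five-membered ring would carry a small penalty from angle distortion. The forecaster argued that the large molecule could stabilise the developing charges. That should keep the barrier close to what a small amine and alkyl bromide pair would show, or below it. The forecaster expected the ring constraint to favour a compact approach at the forming bond.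

Now to the calculation, and to the geometry. Wiberg bond orders stem from GFN2-xTB. In the reactant we have C7-Br1 at 1.95 Å at the reactant end of the path. The computed saddle point has N6-C7 of length 2.02 Å and C7-Br1 at 2.52 Å at the saddle. The forecast of 2.02 Å for N6-C7 was right to the printed digit. For the bond to bromine, the guess of 2.55 Å for C7-Br1 came out 0.03 Å too long. The same geometry carries a bond order of 0.35 for N6-C7 and a bond order of 0.53 for C7-Br1. By that measure, N6-C7 falls short of the largely formed bond that the forecaster expected. In the product we find N6-C7 of length 1.51 Å at the product end.

What is the barrier? Gas-phase electronic energy is meant, measured from the minimum at the start of the path, unless said otherwise. The origin of both geometries and energies is a neural network potential, OrbMol v2. The reactant faces a 23.8 kcal/mol barrier. The blind forecast of 24.0 kcal/mol for the barrier turned out 0.2 kcal/mol too high. And where does the step come out? The two sides differ by a -3.1 kcal/mol reaction energy between the two end minima, where the products stay together as an ion pair. The path was traced from a single initial conformer. The potential imitates ωB97M-V in def2-TZVPD.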